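Problem: take `CC(O)C[N:2](C)[CH:3](C)[NH2:5]>>C[C-:3]=[NH2+:5].CC(O)C[NH:2]C`, in which an aminal carbon gives up both its hydrogen and its tertiary amine partner. How high is the barrier of this step, and what is its reaction energy? Answer in the following convention. The RGD1 data set reports no path followed from this saddle point at a DFT level; it assigned the saddle point to this reaction with a trained classifier. The saddle point and the energies are the set's: electronic energies at B3LYP-D3/TZVP in the gas phase, each side as the set optimised it, each molecule on its own. Ours, at B3LYP-D3(BJ)/def2-SVP on the set's geometries, are the bond orders (Wiberg, IAO basis) and the IAO charges.

Solution. Read the structures as drawn. In the reactant, C3 carries a methyl group, H3, the amino nitrogen N5 and the tertiary nitrogen N2. In the products, N2 holds the former H3 as a secondary amine, and C3 keeps only its methyl group and N5, drawn with a formal negative charge on C3 and a formal positive charge on N5. So C3-N2 breaks, C3-H3 breaks, and N2-H3 forms. The reacting atoms N2, C3 and H3 form a ring of three atoms at the saddle point.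

What does that ring look like in distances? The optimised saddle point has 1.52 Å for N2-H3 and 1.17 Å for C3-H3 and 2.53 Å for C3-N2 at the transition state.

How far has each changing bond come in this one picture? On the carbon-nitrogen bond: C3-N2 has made 60% of its change in bond order. On the two bonds to hydrogen: C3-H3 has made 25% of its change in bond order, and N2-H3 has made 24% of its change in bond order. What happens to the nitrogen that stays on C3? The calculation finds a C3-N5 bond order of 1.48.

Where does the saddle point sit overall? Here the three forming and breaking bonds have made 37% of their change in bond order on average, and the transition state is early.

How high is the climb? It comes out as a barrier of 67.5 kcal/mol above the reactant. Where do the two products stand? Computed for the step is a reaction energy of 49.3 kcal/mol. For the back reaction there remains an 18.3 kcal/mol reverse barrier above the separate products.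

Answer: a barrier of 67.5 kcal/mol above the reactant at B3LYP-D3/TZVP; a reaction energy of 49.3 kcal/mol at B3LYP-D3/TZVP.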